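A: Read the groups off the drawing: `COc1ccccc1C[S@@H+:4][Si-:3](C)C>>COc1ccccc1C[S:4][SiH:3](C)C`. On the left, S4 carries H4 and a methylene group, and that methylene group leads to a benzene ring with a methoxy group on the neighbouring ring carbon. Si3 carries two methyl groups.

B: And the charges as drawn?

A: S4 is positive and Si3 negative on the left. On the right, both atoms are neutral.

B: Which bonds must change?

A: Si3-H4 forms and S4-H4 breaks. The ring, its methoxy group and the two methyl groups stay as they are drawn.

A: As drawn, from left to right, this step is a shift of a hydrogen from sulfur to silicon in the Lewis adduct of a silylene with a single thiol molecule, the second half of the insertion into the S-H bond, computed in the gas phase.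

B: Then the open questions are these. How high is the saddle point between the two ends? And does that number stay put when the kind of energy changes?

A: Take the convention first: energies are given in electronic energy at ωB97M-V/def2-TZVP//B3LYP-D3(BJ)/def2-SVP in the gas phase and a barrier is counted from the reactant at its lowest located minimum, unless something else is named. On that footing, the step has a 15.3 kcal/mol barrier at ωB97M-V/def2-TZVP//B3LYP-D3(BJ)/def2-SVP in the gas phase, in electronic energy, above the reactant at its lowest located minimum.

B: Now add the zero-point energy. Where does the barrier stand?

A: The calculation places the step at a 13.0 kcal/mol barrier at ωB97M-V/def2-TZVP//B3LYP-D3(BJ)/def2-SVP in the gas phase, in electronic energy with zero-point energy, above the reactant at its lowest located minimum.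

B: And the next kind along, enthalpy?

A: Here the step shows a 12.8 kcal/mol barrier at ωB97M-V/def2-TZVP//B3LYP-D3(BJ)/def2-SVP in the gas phase, in enthalpy, above the reactant at its lowest located minimum.

B: Free energy?

A: The step comes out with a 13.2 kcal/mol barrier at ωB97M-V/def2-TZVP//B3LYP-D3(BJ)/def2-SVP in the gas phase, in free energy (harmonic, 1 atm), above the reactant at its lowest located minimum.

B: What happens once the low modes get their own treatment?

A: The saddle point then stands at a 13.0 kcal/mol barrier at ωB97M-V/def2-TZVP//B3LYP-D3(BJ)/def2-SVP in the gas phase, in free energy (low modes after Grimme, 1 atm), above the reactant at its lowest located minimum.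

B: One label is still unexplained. What is the standard state?

A: A standard state names the condition at which each species is taken when its free energy is quoted, and for a dissolved species that condition is a fixed concentration rather than a gas pressure.

B: Change it, then, for both treatments of the low modes.

A: The harmonic route has a 13.2 kcal/mol barrier at ωB97M-V/def2-TZVP//B3LYP-D3(BJ)/def2-SVP in the gas phase, in free energy (harmonic, 1 M), above the reactant at its lowest located minimum. The other route has a 13.0 kcal/mol barrier at ωB97M-V/def2-TZVP//B3LYP-D3(BJ)/def2-SVP in the gas phase, in free energy (low modes after Grimme, 1 M), above the reactant at its lowest located minimum.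

B: Where does the step lead?

A: The step shows a -52.9 kcal/mol reaction energy at B3LYP-D3(BJ)/def2-SVP in the gas phase, in electronic energy, between the minima at the two ends of the path. The path closes on a -55.1 kcal/mol reaction energy at ωB97M-V/def2-TZVP//B3LYP-D3(BJ)/def2-SVP in the gas phase, in electronic energy, between the minima at the two ends of the path.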